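Here is my step: `CC[CH:3](CC)[S:4][S@:5](C)=[O:2]>>CC[C:3](CC)=[S:4].C[S:5][OH:2]`.

I start with the bonds. H3-O2 forms. H3-C3 breaks. S4-S5 breaks. C3-S4 rises to a double bond, and S5-O2 drops to a single bond. So H3 travels from C3 to O2, and S5 leaves S4 with O2 and its methyl group still attached. S4 stays on C3, and C3 keeps both ethyl groups. At the transition state these reacting atoms form a ring of five atoms: H3, C3, S4, S5 and O2.

The step drawn here, read from left to right, is a syn elimination of a thiosulfinate over five centres, giving a thiocarbonyl compound and a sulfenic acid.

I write down what is open. How high does the saddle point stand above the reactant? Does that height stay one number when I change the kind of energy? Which terms move it, and in which direction?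

I fix my convention: unless something else is named, an energy here is an electronic energy at ωB97M-V/def2-TZVP on geometries from B3LYP-D3(BJ)/def2-SVP in the gas phase, and a barrier is counted from the reactant at its lowest located minimum. My starting number is a barrier of 28.6 kcal/mol at ωB97M-V/def2-TZVP//B3LYP-D3(BJ)/def2-SVP in the gas phase, in electronic energy, above the reactant at its lowest located minimum.

Zero-point energy is the vibrational energy that every molecule keeps even at its lowest vibrational level. With that term in both structures, I arrive at a barrier of 24.8 kcal/mol at ωB97M-V/def2-TZVP//B3LYP-D3(BJ)/def2-SVP in the gas phase, in electronic energy with zero-point energy, above the reactant at its lowest located minimum. I check the same move on the geometry method alone, and there the barrier, counted from the reactant at its lowest located minimum, falls by 3.8 kcal/mol when electronic energy with zero-point energy takes the place of electronic energy at B3LYP-D3(BJ)/def2-SVP in the gas phase.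

Next comes enthalpy, with a barrier of 24.7 kcal/mol at ωB97M-V/def2-TZVP//B3LYP-D3(BJ)/def2-SVP in the gas phase, in enthalpy, above the reactant at its lowest located minimum. On the geometry method, the barrier, counted from the reactant at its lowest located minimum, falls by 3.9 kcal/mol when enthalpy takes the place of electronic energy at B3LYP-D3(BJ)/def2-SVP in the gas phase.

Free energy is the next stop, and the harmonic treatment gives a barrier of 24.8 kcal/mol at ωB97M-V/def2-TZVP//B3LYP-D3(BJ)/def2-SVP in the gas phase, in free energy (harmonic, 1 atm), above the reactant at its lowest located minimum. Now the low modes: the treatment after Grimme brings a barrier of 24.8 kcal/mol at ωB97M-V/def2-TZVP//B3LYP-D3(BJ)/def2-SVP in the gas phase, in free energy (low modes after Grimme, 1 atm), above the reactant at its lowest located minimum.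

The standard state is the last switch. Keeping the harmonic modes and changing that state, I land on a barrier of 24.8 kcal/mol at ωB97M-V/def2-TZVP//B3LYP-D3(BJ)/def2-SVP in the gas phase, in free energy (harmonic, 1 M), above the reactant at its lowest located minimum. With the low modes after Grimme in the same state, I reach a barrier of 24.8 kcal/mol at ωB97M-V/def2-TZVP//B3LYP-D3(BJ)/def2-SVP in the gas phase, in free energy (low modes after Grimme, 1 M), above the reactant at its lowest located minimum.

Now I turn to where the step leads. The chain ends at the thiocarbonyl compound `CCC(=S)CC` and the sulfenic acid `CSO`. The step has a reaction energy of 10.9 kcal/mol at ωB97M-V/def2-TZVP//B3LYP-D3(BJ)/def2-SVP in the gas phase, in electronic energy, between the minima at the two ends of the path. The same step also shows a reaction energy of 2.8 kcal/mol at B3LYP-D3(BJ)/def2-SVP in the gas phase, in electronic energy, between the minima at the two ends of the path.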